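Draw the two reactions out and the groups can be read straight off the page. The ring partner in both is `O=c1cccco1`, and the alkene is either `C=CC1CC1` or `C=CCOC`. The cyclopropyl member runs as `O=c1o[cH:3][cH:8][cH:5][cH:9]1.C1CC1[CH:2]=[CH2:1]>>O=C1O[C@H:3]2[CH:8]=[CH:5][C@@H:9]1[CH2:1][C@H:2]2C1CC1`, and the methoxymethyl member runs as `O=c1o[cH:3][cH:8][cH:5][cH:9]1.COC[CH:2]=[CH2:1]>>COC[C@H:2]1[C@H:3]2OC(=O)[C@H:9]([CH:5]=[CH:8]2)[CH2:1]1`. In both reactions C9, next to the carbonyl, bonds to the methylene end C1, and C3, next to the ring oxygen, bonds to C2. Two bonds form. In the products C5-C8 rises to a double bond, while C8-C3, C9-C5 and C1-C2 drop to single bonds. The one thing changed is the group on C2, an atom that takes part in a new bond. The cyclopropyl ring joins C2 through one of its three carbons. The methoxymethyl chain puts a methylene on C2, with the ether oxygen on that methylene.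

The forecaster mistakenly reasoned that the lactone carbonyl would make C9 the electrophilic end of the ring, when that end is really C3, and from this premise it expected C2 to be left with partial positive character in the transition state. It reasoned that the donor quality of the group on C2 would decide the barrier. A cyclopropyl ring should feed that centre through its bent ring bonds, and it should also raise the alkene's occupied frontier orbital. The oxygen of the methoxymethyl chain should pull electron density away, and that group should stabilize the charge at C2 less. The forecaster concluded that the cyclopropyl member would have the lower barrier, and it guessed a figure for the gap.

Unless something else is named, an energy here is an electronic energy at ωB97M-V/def2-TZVP on geometries from B3LYP-D3(BJ)/def2-SVP in the gas phase, and a barrier is counted from the separated molecules. The blind forecast that the cyclopropyl member would have the lower barrier does not hold: the barrier in electronic energy above the separated molecules at ωB97M-V/def2-TZVP//B3LYP-D3(BJ)/def2-SVP in the gas phase for the methoxymethyl member, 18.7 kcal/mol, is lower than that for the cyclopropyl member, 21.5 kcal/mol. As to the size of the gap, the blind forecast of 2.0 kcal/mol for the gap by which the cyclopropyl member would lie below the other, both barriers taken in electronic energy above the separated molecules at ωB97M-V/def2-TZVP//B3LYP-D3(BJ)/def2-SVP in the gas phase, came out 4.8 kcal/mol too large. Set side by side in the calculation, the barrier in electronic energy above the separated molecules at ωB97M-V/def2-TZVP//B3LYP-D3(BJ)/def2-SVP in the gas phase of the methoxymethyl member lies 2.8 kcal/mol below that of the cyclopropyl member.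

Now to the transition states. The charges are IAO charges and the bond orders are of Wiberg's kind, in the IAO basis, at B3LYP-D3(BJ)/def2-SVP. The group sits on C2. The bond to ask about is C3-C2, and beside it C9-C1. At the transition state of the cyclopropyl member, C9-C1 and C3-C2 are about equally far along. In the other alkene, at the transition state of the methoxymethyl member, C3-C2 and C9-C1 are about equally far along. Across the pair, the transition state is early in both members. The two members are about the same in the mean share of their change in bond order that the two forming bonds have made, the charge on C9, the charge on C3, the charge on C1, the charge on C2 and the synchronicity, all at the transition state.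

At the end of the step, the reaction energy in electronic energy between the separate, relaxed molecules of the two sides at ωB97M-V/def2-TZVP//B3LYP-D3(BJ)/def2-SVP in the gas phase for the cyclopropyl member, -30.5 kcal/mol, is higher than that for the methoxymethyl member, -33.2 kcal/mol. A second look at the two barriers: the barrier in electronic energy above the separated molecules at B3LYP-D3(BJ)/def2-SVP in the gas phase for the methoxymethyl member, 14.2 kcal/mol, is lower than that for the cyclopropyl member, 17.6 kcal/mol.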